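`O=[C:7]=[CH:3]Cl.C[CH:8]=[O:9]>>C[C@@H:8]1[C@H:3](Cl)[C:7](=O)[O:9]1`

`O=[C:7]=[CH:3]Cl.C1CC1[CH:8]=[O:9]>>O=[C:7]1[C@H:3](Cl)[C@H:8](C2CC2)[O:9]1`

Taken from left to right as drawn, each of the two reactions is a [2+2] cycloaddition of a ketene with a carbonyl compound to a beta-lactone.

The single change between the two reactions is the group on C8: a methyl group in the methyl member, a cyclopropyl group in the cyclopropyl member. On the left-hand side of each reaction stand two separate molecules. One is the ketene, identical in both members, with C3, which bears the chlorine, double-bonded to C7, and C7 double-bonded to its oxygen. The other is an aldehyde, with C8 double-bonded to O9. The right-hand side of each reaction is one molecule with a four-membered ring. Its ring atoms are C3, C7, O9 and C8. C3-C8 forms and C7-O9 forms. C3-C7 drops to a single bond, and C8-O9 drops to a single bond. On both sides the changed group sits directly on C8, an atom whose bonds change: the carbonyl carbon of the aldehyde on the left, a ring carbon on the right.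

For both members the reaction energy is taken between the separate, relaxed molecules of the two sides, right-hand side less left-hand side; two reaction energies within 1.0 kcal/mol of each other are too close to call; otherwise the more negative one is named as the lower; the structures of reactants and products were optimised once, at B3LYP-D3(BJ)/def2-SVP, and both levels use them; only the level changes; the reaction energies stay electronic and in the gas phase.

For the reaction energy at B3LYP-D3(BJ)/def2-SVP the calculation returns -37.9 kcal/mol for the methyl member and -34.8 kcal/mol for the cyclopropyl member: the methyl member is lower in reaction energy by 3.1 kcal/mol.

At B3LYP-D3(BJ)/def2-TZVP the reaction energy of the methyl member is -31.8 kcal/mol and that of the cyclopropyl member -28.6 kcal/mol; the two differ by 3.2 kcal/mol, with the methyl member the lower.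

Subtracting the methyl member's reaction energy from the cyclopropyl member's gives the energy of a formal exchange: the cyclopropyl member's reaction forwards, the methyl member's backwards.

As the level changes, the methyl member's reaction energy shifts by +6.1 kcal/mol, the cyclopropyl member's by +6.2 kcal/mol; the difference was +3.1 kcal/mol and becomes +3.2 kcal/mol: a change of 0.1 kcal/mol.

For this class the count runs over 461 pairs, which draw on 357 reactions: the median sizes are 6.2 kcal/mol for the shift of a reaction energy and 0.4 kcal/mol for the change of a difference; in eight pairs out of ten the change stays at 1.1 kcal/mol or less; ranking is possible at B3LYP-D3(BJ)/def2-SVP for 393 pairs: at B3LYP-D3(BJ)/def2-TZVP the ranking comes out the same in 382, opposite in none, too close to call in 11; this pair is one of the pairs counted for the class.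

Given a further pair from this class, take the difference as it stands at B3LYP-D3(BJ)/def2-SVP and use that value at B3LYP-D3(BJ)/def2-TZVP: eight pairs out of ten stay within 1.1 kcal/mol; the lower member stays the lower in 382 of 393 pairs that can be ranked; a difference changes by 0.4 kcal/mol in the median, a reaction energy on its own shifts by 6.2 kcal/mol: at least twice as much; agreement between the two settings is counted; the accuracy of either level is a separate matter.

For this pair the rule is off by 0.1 kcal/mol, a miss within the 1.1 kcal/mol that covers eight pairs in ten; and the methyl member keeps the lower reaction energy from B3LYP-D3(BJ)/def2-SVP to B3LYP-D3(BJ)/def2-TZVP.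

How often such an estimate holds was counted on some computed cases of the class; for further cases it may hold less often.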